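The groups around the reacting atoms are plain from the drawing: `N#Cc1ccc([N:1]=[N+:3]=[N-:6])cc1.CO[C:8](C)=[CH2:4]>>CO[C@:8]1(C)[N:1](c2ccc(C#N)cc2)[N:3]=[N:6][CH2:4]1`. N1 is the azide nitrogen that carries the benzene ring, and that ring has a cyano group at the position opposite the azide. N6 is the bare far end of the azide. On the other partner, C8 carries a methoxy group and a methyl group, while C4 is a methylene end. N1-C8 forms and N6-C4 forms, C8-C4 drops to a single bond, and N1-N3 drops to a single bond. The product is a ring of five atoms.

The step drawn here, read from left to right, is a 1,3-dipolar cycloaddition of an azide to an alkene.

The forecaster reasoned that the para cyano group drains the aryl azide and makes N6 a good electrophilic end. It reasoned that the methoxy group pushes density onto C4, which should make C4 the nucleophilic carbon. This matching should bring the barrier down against an unactivated azide and alkene pair. The forecaster thought the azide would have to bend out of linearity at a cost in energy. It thought the two groups on C8 would cost some energy as well. The forecaster concluded that the barrier should be somewhat under that of an unactivated pair.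

For the overall energy, the forecaster argued that two sigma bonds in place of two pi bonds should be strongly favourable. It thought the lost conjugation and the new ring should pay back some of that, and that the step should still end clearly downhill.

How high is the climb, then? Here, what follows is electronic energy at ωB97M-V/def2-TZVP on geometries from B3LYP-D3(BJ)/def2-SVP in the gas phase, with each barrier counted from the separated molecules, wherever nothing else is named. The calculation arrives at a barrier that comes to 18.3 kcal/mol above the separated molecules, in electronic energy at ωB97M-V/def2-TZVP//B3LYP-D3(BJ)/def2-SVP in the gas phase. On the height of the climb, the blind forecast of 17.0 kcal/mol for the barrier in electronic energy above the separated molecules at ωB97M-V/def2-TZVP//B3LYP-D3(BJ)/def2-SVP in the gas phase lies 1.3 kcal/mol under the calculated value and counts as a hit.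

From where is that climb counted? The two partners also have a resting place on the path, their complex, and the same saddle point stands at a barrier that comes to 24.6 kcal/mol above the complex of the two partners, in electronic energy at ωB97M-V/def2-TZVP//B3LYP-D3(BJ)/def2-SVP in the gas phase. The gap between the two starting points can also be read at the level of the geometries. Counted from the complex of the two partners the barrier in electronic energy at B3LYP-D3(BJ)/def2-SVP in the gas phase is 8.0 kcal/mol higher than counted from the separated molecules. The depth of the complex is no sharp number here: in a double-zeta basis close partners borrow each other's basis functions, and that lowers both the complex and the transition state by a few kcal/mol against the separated molecules.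

The same structures can go to other methods. On the geometries optimised at B3LYP-D3(BJ)/def2-SVP, the saddle point's and those of the minima on both sides, the barrier in electronic energy above the separated molecules in the gas phase comes to 10.7 kcal/mol at B3LYP-D3(BJ)/def2-SVP, 21.0 kcal/mol at M06-2X/def2-TZVP, 15.1 kcal/mol at ωB97X-D/def2-SVP and 18.3 kcal/mol at ωB97M-V/def2-TZVP. Against the level of the geometries, from B3LYP-D3(BJ)/def2-SVP to M06-2X/def2-TZVP//B3LYP-D3(BJ)/def2-SVP the barrier, counted from the separated molecules, rises by 10.3 kcal/mol; both barriers are in electronic energy in the gas phase. In the same comparison, from B3LYP-D3(BJ)/def2-SVP to ωB97X-D/def2-SVP//B3LYP-D3(BJ)/def2-SVP the barrier, counted from the separated molecules, rises by 4.4 kcal/mol; both barriers are in electronic energy in the gas phase.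

Solvents come last. Going from the gas phase to a conductor-like polarizable continuum model of acetonitrile at B3LYP-D3(BJ)/def2-SVP, in electronic energy, moves the barrier, counted from the separated molecules, by 0.6 kcal/mol: the two values count as about the same. Going from the gas phase to the SMD (solvation model based on density) continuum model of acetonitrile at B3LYP-D3(BJ)/def2-SVP, in electronic energy, lowers the barrier, counted from the separated molecules, by 1.1 kcal/mol. The second solvent gets the same two treatments. Going from the gas phase to a conductor-like polarizable continuum model of toluene at B3LYP-D3(BJ)/def2-SVP, in electronic energy, moves the barrier, counted from the separated molecules, by 0.4 kcal/mol: the two values count as about the same. Going from the gas phase to the SMD (solvation model based on density) continuum model of toluene at B3LYP-D3(BJ)/def2-SVP, in electronic energy, lowers the barrier, counted from the separated molecules, by 1.2 kcal/mol.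

Where does the step lead? The path ends with a -24.6 kcal/mol reaction energy between the minima at the two ends of the path, in electronic energy at ωB97M-V/def2-TZVP//B3LYP-D3(BJ)/def2-SVP in the gas phase. The geometry method gives a -19.8 kcal/mol reaction energy between the minima at the two ends of the path, in electronic energy at B3LYP-D3(BJ)/def2-SVP in the gas phase. The step shows a -30.9 kcal/mol reaction energy between the separate, relaxed molecules of the two sides, in electronic energy at ωB97M-V/def2-TZVP//B3LYP-D3(BJ)/def2-SVP in the gas phase. The blind forecast of -29.0 kcal/mol for the reaction energy in electronic energy between the separate, relaxed molecules of the two sides at ωB97M-V/def2-TZVP//B3LYP-D3(BJ)/def2-SVP in the gas phase lies 1.9 kcal/mol over the calculated value and counts as a hit.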